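Read from left to right, `C[Si](C)(C)[C:1]1=[CH:9][O:8][C@@H:6]1C>>C[Si](C)(C)/[C:1](=[CH:6]\C)[CH:9]=[O:8]` asks for one bond to break, O8-C6, and none to form. As drawn, from left to right, this step is a four-electron ring opening of a 2H-oxete. The reactant is a four-membered ring of C1, C9, O8 and C6, with a double bond between C1 and C9. C1 carries a trimethylsilyl group, C9 a hydrogen, and C6, a stereocentre as drawn, a methyl group and a hydrogen. O8-C9 rises to a double bond, and C9 is now the carbon of an aldehyde. C9-C1 drops to a single bond. C1-C6 rises to a double bond. In the open-chain product, C1 bears the formyl group and the trimethylsilyl group, and the methyl group on C6 stands cis to the trimethylsilyl group across C1-C6. Barriers are told in electronic energy, at B3LYP-D3(BJ)/def2-SVP; a barrier is counted from the reactant at its lowest located minimum; the structures are the gas-phase ones throughout, and a solvent model is laid on them in single-point calculations. This step's barrier is 20.7 kcal/mol in a conductor-like polarizable continuum model of acetonitrile and 21.0 kcal/mol in the SMD (solvation model based on density) continuum model of acetonitrile; that makes a shift of +0.3 kcal/mol. Taking the 318 counted steps of the class together, the shifts centre on a median of +0.3 kcal/mol, with eight of ten inside +0.1 kcal/mol to +0.5 kcal/mol; this step, itself counted, lies within that span. As for a further step of this class, add 0.3 kcal/mol to the value in the conductor-like model of acetonitrile, and the result estimates that step's barrier in the SMD model of acetonitrile, plus or minus 0.2 kcal/mol, the span's greatest distance from the median; the margin speaks of the shift alone and leaves open whether either model is right; more than half of the median shift is margin here (0.2 kcal/mol of 0.3 kcal/mol): the direction carries to a further step, the size much less so. Put to this step, the rule gives 20.7 kcal/mol plus 0.3 kcal/mol, or 21.0 kcal/mol: to the tenth the barrier computed in the SMD model of acetonitrile; with nothing added the gap would be 0.3 kcal/mol.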